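`F[Si:6](F)(F)[CH2:9]/[CH:1]=[CH:2]/Oc1ccccc1`

What does one group on C2 do to the passage of silicon from one end of a three-carbon chain to the other? The phenoxy member starts from `F[Si](F)(F)C/C=C/Oc1ccccc1`, the 4-methylphenyl member from `Cc1ccc(/C=C/C[Si](F)(F)F)cc1`, and the step of the phenoxy member, with labels on the reacting atoms, is `F[Si:6](F)(F)[CH2:9]/[CH:1]=[CH:2]/Oc1ccccc1>>F[Si:6](F)(F)[C@@H:2](Oc1ccccc1)[CH:1]=[CH2:9]`. In both molecules Si6 carries three fluorines and sits on C9, C9 is bonded to C1, and C1 is double-bonded to C2. Si6-C2 forms and Si6-C9 breaks in the same step, while C1-C2 drops to a single bond and C9-C1 rises to a double bond. The varied group stands on C2, an atom that gains a bond to silicon. In one member, an oxygen links the ring to C2; in the other, a ring carbon is attached to C2 directly. Four questions open up. How high is the barrier in each member? Does the change reach the breaking bond at the far end of the chain? What charge does C2 carry at the transition state? Where does each step end?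

Read every energy as electronic energy at ωB97M-V/def2-TZVP on geometries from B3LYP-D3(BJ)/def2-SVP in the gas phase unless the sentence names something else, and every barrier as measured from the minimum at the reactant end of the path. For the barrier, going from the 4-methylphenyl member to the phenoxy member raises the barrier in electronic energy above the minimum at the reactant end of the path at ωB97M-V/def2-TZVP//B3LYP-D3(BJ)/def2-SVP in the gas phase by 3.7 kcal/mol, from 47.5 kcal/mol to 51.2 kcal/mol.

Attention now moves to the two transition states. By bond order is meant the Wiberg bond order in the IAO basis, by charge the IAO charge, at B3LYP-D3(BJ)/def2-SVP. The varied group sits on C2, and the bond to ask about next is Si6-C2, set against Si6-C9 at the other end of the chain. Which of the two has come further in each member? With the 4-methylphenyl group in place, at the transition state of the 4-methylphenyl member, Si6-C9 is further along than Si6-C2. With the phenoxy group in place, at the transition state of the phenoxy member, Si6-C9 is further along than Si6-C2. Set side by side, the two members are about the same in the share of its change in bond order that Si6-C2 has made, the share of its change in bond order that Si6-C9 has made and the charge on C9, all at the transition state. Along the path, the transition state is central in both members. The atom that bears the varied group comes next: at C2, the charge on C2 at the transition state of the 4-methylphenyl member, -0.30 e, is more negative than that at the transition state of the phenoxy member, -0.12 e. For the migrating atom the calculation has 1.78 e on Si6 at the transition state of the 4-methylphenyl member and 1.76 e on Si6 at the transition state of the phenoxy member.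

The end of the path remains, with the vinyl group and the trifluorosilyl group now both on C2. Here, the reaction energy in electronic energy between the minima at the two ends of the path at ωB97M-V/def2-TZVP//B3LYP-D3(BJ)/def2-SVP in the gas phase for the phenoxy member, 10.8 kcal/mol, is higher than that for the 4-methylphenyl member, 5.3 kcal/mol. One further pair of barriers remains to be set beside the first. The 4-methylphenyl member has a barrier of 47.2 kcal/mol in electronic energy above the minimum at the reactant end of the path at B3LYP-D3(BJ)/def2-SVP in the gas phase for the 4-methylphenyl member. The phenoxy member shows a barrier of 50.7 kcal/mol in electronic energy above the minimum at the reactant end of the path at B3LYP-D3(BJ)/def2-SVP in the gas phase for the phenoxy member.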